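`C/[N+:1]([CH2-:8])=[CH:6]\C.C[C:7]#[C:5]C1OCCO1`

Ring first. At the saddle point the reacting atoms form a ring of five atoms, N1, C8, C5, C7 and C6, and the step that builds on it is `C/[N+:1]([CH2-:8])=[CH:6]\C.C[C:7]#[C:5]C1OCCO1>>C[N:1]1[CH2:8][C:5](C2OCCO2)=[C:7](C)[C@H:6]1C`.

The step drawn here, read from left to right, is a 1,3-dipolar cycloaddition of an azomethine ylide to an alkyne.

Reading the left side: N1 carries a formal plus charge and a methyl group. It is bonded to C8, a methylene end with the formal minus charge, and double-bonded to C6, which carries a methyl group and a hydrogen. The partner is an alkyne: C7 carries a methyl group, C5 carries a ring with two oxygens, and C7-C5 is a triple bond. Now the right side. C6-C7 and C8-C5 are new bonds, so two bonds form and the ring closes. C6-N1 drops to a single bond. C7-C5 is a double bond on this side, and the formal charges are gone.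

Open for these notes: how high is the saddle point above the complex of the two partners? And how far does that number differ from one level to the next? The saddle point and the minima on both sides were optimised at B3LYP-D3(BJ)/def2-SVP, and each other level is a single point on those geometries. For everything below, the level is B3LYP-D3(BJ)/def2-SVP in the gas phase, the energies are given in electronic energy and a barrier is counted from the complex of the two partners, unless something else is named.

Now the shifts, one functional after another and, within a functional, one basis set after another. At the head of the row, set against B3LYP-D3(BJ)/def2-SVP, M06-2X/6-31G(d)//B3LYP-D3(BJ)/def2-SVP moves the barrier, counted from the complex of the two partners, by 0.3 kcal/mol: the two values count as about the same; both barriers are in electronic energy in the gas phase. Same functional, next basis set: set against B3LYP-D3(BJ)/def2-SVP, M06-2X/def2-TZVP//B3LYP-D3(BJ)/def2-SVP moves the barrier, counted from the complex of the two partners, by 0.7 kcal/mol: the two values count as about the same; both barriers are in electronic energy in the gas phase. Next functional, on the basis set of the geometry: set against B3LYP-D3(BJ)/def2-SVP, PBE0-D3(BJ)/def2-SVP//B3LYP-D3(BJ)/def2-SVP lowers the barrier, counted from the complex of the two partners, by 1.2 kcal/mol; both barriers are in electronic energy in the gas phase. Same functional again, next basis set: set against B3LYP-D3(BJ)/def2-SVP, PBE0-D3(BJ)/def2-TZVP//B3LYP-D3(BJ)/def2-SVP moves the barrier, counted from the complex of the two partners, by 1.0 kcal/mol: the two values count as about the same; both barriers are in electronic energy in the gas phase. To close the row, with another functional and another basis set, set against B3LYP-D3(BJ)/def2-SVP, ωB97X-D/6-311+G(d,p)//B3LYP-D3(BJ)/def2-SVP raises the barrier, counted from the complex of the two partners, by 1.2 kcal/mol; both barriers are in electronic energy in the gas phase.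

Then the barriers themselves, in the same order, with the geometry's own level at the head. With the saddle point and the minima on both sides kept as optimised at B3LYP-D3(BJ)/def2-SVP, the barrier in electronic energy above the complex of the two partners in the gas phase comes to 3.2 kcal/mol at B3LYP-D3(BJ)/def2-SVP, 2.9 kcal/mol at M06-2X/6-31G(d), 3.9 kcal/mol at M06-2X/def2-TZVP, 2.0 kcal/mol at PBE0-D3(BJ)/def2-SVP, 2.2 kcal/mol at PBE0-D3(BJ)/def2-TZVP and 4.4 kcal/mol at ωB97X-D/6-311+G(d,p).

The other end of the path gets its own question: what does the reaction energy come to at each of these levels? The geometry's own level has a reaction energy that comes to -77.0 kcal/mol in electronic energy between the minima at the two ends of the path at B3LYP-D3(BJ)/def2-SVP in the gas phase. The two single points of the opening functional have a reaction energy that comes to -85.3 kcal/mol in electronic energy between the minima at the two ends of the path at M06-2X/6-31G(d)//B3LYP-D3(BJ)/def2-SVP in the gas phase and a reaction energy that comes to -77.6 kcal/mol in electronic energy between the minima at the two ends of the path at M06-2X/def2-TZVP//B3LYP-D3(BJ)/def2-SVP in the gas phase. Those of the next functional have a reaction energy that comes to -87.6 kcal/mol in electronic energy between the minima at the two ends of the path at PBE0-D3(BJ)/def2-SVP//B3LYP-D3(BJ)/def2-SVP in the gas phase and a reaction energy that comes to -83.3 kcal/mol in electronic energy between the minima at the two ends of the path at PBE0-D3(BJ)/def2-TZVP//B3LYP-D3(BJ)/def2-SVP in the gas phase. The remaining single point has a reaction energy that comes to -83.1 kcal/mol in electronic energy between the minima at the two ends of the path at ωB97X-D/6-311+G(d,p)//B3LYP-D3(BJ)/def2-SVP in the gas phase.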